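`Cn1c(=O)c2c([c:3]([CH2:4][C:8]([NH:7][c:1]3nc(c(C(=O)OCC)[s:6]3)C)=[O:5])n1)cccc2`

Start with the rings. On one end you have a thiazole, with an ethyl ester on the ring carbon beside S6 and a methyl group on the next ring carbon. On the other end you have a phthalazinone: a benzene ring fused to a ring that holds a carbonyl, a nitrogen with a methyl group, and a second nitrogen bonded to C3. A chain joins them, running from C1 of the thiazole through N7, the carbonyl carbon C8 and the methylene C4 to C3. Here is the molecule: `Cn1c(=O)c2c([c:3]([CH2:4][C:8]([NH:7][c:1]3nc(c(C(=O)OCC)[s:6]3)C)=[O:5])n1)cccc2`.

Behind both energies and geometries stands the neural network potential OrbMol v2.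

What turns? Look at C8-N7, the bond in the middle of the chain. The step is a rotation around the bond from carbon to nitrogen of an N-aryl amide.

Carbon C8 carries O5 and the methylene C4, while N7 carries H7 and C1, and C1 sits between S6 and the ring nitrogen. The drawing leaves several questions open, so take them in turn.

What happens around the carbonyl? C1 and H7 trade places: C1 is on the side of O5 at the outset, H7 at the finish. The torsion O5-C8-N7-H7 is about 180° at the outset, 79° at the top and about 0° at the finish. The dihedral angle O5-C8-N7-C1 runs from about 0° through -59° at the top to about -175°. At the top C1 and H7 straddle the carbonyl plane and lean toward O5.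

What about the bond itself? At the top C8-N7 comes to 1.46 Å; it is 1.37 Å at the outset and 1.40 Å at the finish. At the outset C8-O5 is 1.21 Å, at the top 1.19 Å, at the finish 1.21 Å.

And the nitrogen? The total of the bond angles around N7 goes from 360° at the outset to about 345° at the top and to 360° at the finish.

Does the thiazole stay still? C1-N7 turns as well on the way. The twist about C1-N7 (zero when flat) is about 0° at the outset, about 30° at the top and about 5° at the finish.

What of the methylene and the phthalazinone behind it? A turn about C8-C4 comes with the motion. At the top the torsion N7-C8-C4-C3 comes to 176°; it is about -55° at the outset and about 175° at the finish.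

Now you can turn to the energies. Barriers start from the starting form, as gas-phase electronic energy, save where noted.

The path demands a climb of 20.2 kcal/mol in electronic energy to the saddle point and a free energy barrier of 19.2 kcal/mol at 298 K and one atmosphere (Grimme's treatment of low modes).

The path began from one initial conformer.

The second minimum sits 6.3 kcal/mol above the first in electronic energy.

OrbMol v2 imitates ωB97M-V in def2-TZVPD.

In free energy at 298 K, the end minus the start is 5.6 kcal/mol. From the same profile you also read a return barrier of 13.9 kcal/mol in electronic energy.

Just one of the two ways over the top was followed.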